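Question: for the step `CC(=O)[C:4]#[N+:9][O-:1].C1CC[C:8](=[S:6])CC1>>CC(=O)[C:4]1=[N:9][O:1][C:8]2(CCCCC2)[S:6]1`, how far along its path does the saddle point lie, how does that go with the reaction energy, and where does this step stand among its like?

The bonds change in a ring of five reacting atoms at the saddle point: C4, N9, O1, C8 and S6. The step drawn here, read from left to right, is a 1,3-dipolar cycloaddition of a nitrile oxide to a thiocarbonyl group.

One partner is `CC(=O)[C:4]#[N+:9][O-:1]`. Its reacting chain runs C4, N9, O1. C4 is joined to N9 by a triple bond as drawn, N9 carries a formal positive charge, and O1, the terminal atom of the chain, carries a formal negative charge. C4 has one further neighbour, the carbonyl carbon of an acetyl group, and the methyl group and carbonyl oxygen of that acetyl group stand outside the reacting atoms. N9 and O1 bear no substituent.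

The other partner is `[S:6]=[C:8]1CCCCC1`, cyclohexanethione. Its ring has six carbon atoms. C8 is one of them, and S6 is joined to it by a double bond. The neighbours of C8 in the ring are two methylene groups, and S6 bears nothing beyond C8. No hydrogen sits on any of the reacting atoms.

Two bonds form, and they join the ends of the chain to the ends of the thiocarbonyl group. C4-S6 is a new bond between the carbon of the nitrile oxide and the sulfur. O1-C8 is a new bond between the oxygen of the nitrile oxide and the thiocarbonyl carbon. S6-C8 drops to a single bond. C4-N9 is drawn as a double bond in the product, `CC(=O)[C:4]1=[N:9][O:1][C:8]2(CCCCC2)[S:6]1`, and the formal charges on N9 and O1 are gone from that drawing.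

The product holds every atom of both partners. Its new ring runs C4, N9, O1, C8, S6 and back to C4. C8 now carries O1, S6 and its two methylene groups, and it is a spiro centre, shared by the new ring and the carbocycle. C4 carries S6, N9 and the acetyl group, which stays in place.

Energies are electronic, at B3LYP-D3(BJ)/def2-SVP in the gas phase, counted from the complex of the two partners; how far a bond has come means the share made of its change in Wiberg bond order between the path's two ends. This step's barrier is 7.7 kcal/mol and its reaction energy -31.6 kcal/mol. The saddle point has C4-S6 at 2.46 Å (bond order 0.27) and O1-C8 at 2.35 Å (bond order 0.20). 24%: so far, on the mean, the two forming bonds have come at the saddle point; over 64 steps of the class, computed alike, the median is 23%, and the middle eight tenths run from 18% to 24%: this step lies at the upper edge of that span, within a point of its end. Of these steps the half with a reaction energy of -35.4 kcal/mol or under has its saddle points at a median of 20%, the other half at 24%: in this class the bonds have come less far at the saddle points of the more downhill steps; this step is of the less downhill half. Its class beside two others computed alike, in the order of their median reaction energies; each gives that median and the median of how far the bonds have come at the saddle points: this step's own class, 64 steps: -35.4 kcal/mol, 23%; 45 steps of the kind a gas-phase addition of the O-H bond of a single water or alcohol molecule across a carbonyl oxide: -31.3 kcal/mol, 27%; 385 steps of the kind an azide-tetrazole ring closure: +0.9 kcal/mol, 36%. In this step's class the bonds have come within 5 points of the class's median in eight of ten or more of the steps: so much to allow for on a next step of the class; less far the more downhill that next step is. On the same geometries the more reliable ωB97M-V/def2-TZVP gives this step a reaction energy of -40.7 kcal/mol. At ωB97M-V/def2-TZVP the median reaction energy for this step's class would be about -45 kcal/mol in place of -35.4 kcal/mol. At ωB97M-V/def2-TZVP the median reaction energy for the azide-tetrazole ring closure would be about -5 kcal/mol in place of +0.9 kcal/mol, so over half of the steps counted for it are downhill, not uphill.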